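`Clc1ccc([C:3]#[N+:5][S-:6])cc1.CS[CH:4]=[CH2:8]>>CS[C@@H:4]1[C:3](c2ccc(Cl)cc2)=[N:5][S:6][CH2:8]1`

`[CH:3]#[N+:5][S-:6].CS[CH:4]=[CH2:8]>>CS[C@H:4]1[CH:3]=[N:5][S:6][CH2:8]1`

Read from left to right, both reactions drawn here are of one class: each is a 1,3-dipolar cycloaddition of a nitrile sulfide to an alkene.

One group separates the two structures: at C3 of the nitrile sulfide, the 4-chlorophenyl member carries a benzene ring with chlorine para to C3, and the hydrogen member carries a hydrogen atom. The rest of the drawing is common to both reactions. The nitrile sulfide is the chain of C3, N5 and S6, drawn with a triple bond between C3 and N5, a positive charge on N5 and a negative charge on S6. Its partner in both reactions is an alkene with a methylsulfanyl group on C4 and a methylene end at C8. Two bonds form: C3-C4 joins the carbon end of the chain to the sulfur-bearing alkene carbon, and S6-C8 joins the sulfur end of the chain to the methylene end. No bond breaks as drawn. C4-C8 drops to a single bond, and C3-N5 is drawn as a double bond in the products. The changed group sits directly on C3, an atom of the new C3-C4 bond. Each product is a neutral five-membered ring of C3, N5, S6, C8 and C4, with the changed group on C3 and the methylsulfanyl group on C4.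

The level and the medium stay the same throughout: B3LYP-D3(BJ)/def2-SVP, in the gas phase; the two barriers have the same kind of zero: the separated molecules; which barrier is the lower is said only for gaps over 1.0 kcal/mol; both kinds of energy rest on the geometries computed at B3LYP-D3(BJ)/def2-SVP, and the harmonic frequencies are computed there too; the free energies are for 298.15 K, each molecule taken as an ideal gas at 1 atm; from two separated molecules a barrier in free energy also counts the free motion that is lost when the two move as one at the saddle point, which the electronic energy leaves out.

The 4-chlorophenyl member comes to a barrier of 5.7 kcal/mol in electronic energy, the hydrogen member to one of 5.9 kcal/mol: 0.2 kcal/mol apart, and so too close to call.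

In free energy the barrier is 19.2 kcal/mol for the 4-chlorophenyl member and 17.8 kcal/mol for the hydrogen member: the two lie 1.4 kcal/mol apart, and the hydrogen member has the lower barrier.

With the change of the kind of energy the 4-chlorophenyl member's barrier moves by +13.5 kcal/mol and the hydrogen member's by +11.9 kcal/mol; the hydrogen member's barrier less the 4-chlorophenyl member's makes a gap of +0.2 kcal/mol before the change and of -1.4 kcal/mol after, a move of 1.6 kcal/mol.

Taking the counted pairs of the class together, 522 pairs of 364 reactions, barriers move by 13.0 kcal/mol in the median, gaps by 0.5 kcal/mol, each taken without its sign; in eight of ten pairs the gap moves by 1.0 kcal/mol at most; of the 284 pairs whose gap is called in electronic energy, the order in free energy is the same in 229, the reverse in 1 and too close to call in 54; this pair is one of those counted.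

As for a further pair of this class, the gap in free energy is estimated as the gap in electronic energy, plus or minus 1.0 kcal/mol in eight cases of ten; a single barrier is another matter: its median move, 13.0 kcal/mol, is at least twice the gap's, 0.5 kcal/mol; none of these numbers says how accurate the harmonic treatment is.

This pair's own move of the gap, 1.6 kcal/mol, lies beyond the 1.0 kcal/mol that covers eight cases of ten; and an order that cannot be called in electronic energy is called in free energy: the lower barrier is the hydrogen member's.

How often such an estimate holds was counted on some computed cases of the class; for further cases it may hold less often.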